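What sits on the reacting atoms? Read the step as drawn: `C[Si](C)(C)C[C:6](/[CH:4]=[CH:8]\[O:3][C:5](C)=O)=[O:2]>>C[Si](C)(C)C/[C:6](=[CH:4]/[CH:8]=[O:3])[O:2][C:5](C)=O`. On the left, C6 carries the carbonyl oxygen O2 and a trimethylsilylmethyl group, and it is joined to C4. C4 is double-bonded to C8, and C8 carries O3. O3 in turn carries the acetyl group, whose carbonyl carbon is C5. On the right, that acetyl group stands on O2, and C8 is an aldehyde carbon with O3 as its oxygen.

What has to change on the way? O2-C5 forms and O3-C5 breaks. C6-C4 rises to a double bond, and C8-O3 rises to a double bond. O2-C6 drops to a single bond, and C4-C8 drops to a single bond. As drawn, from left to right, this step is a 1,5-shift of an acyl group between the two oxygens of an enol ester of a 1,3-dicarbonyl compound.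

The saddle point and the minima on both sides were optimised at B3LYP-D3(BJ)/def2-SVP, and every other level is a single point on those geometries. Two things remain open. How high is the barrier at each level? And what does each change of level do to the number?

Barriers are counted from the reactant at its lowest located minimum; unless something else is named they are given in electronic energy, in the gas phase, at B3LYP-D3(BJ)/def2-SVP. Before any barrier is taken at face value, the effect of the level has to be known. Start with the change of basis set: what does B3LYP-D3(BJ)/def2-TZVP do to the barrier? In electronic energy in the gas phase, the change from B3LYP-D3(BJ)/def2-SVP to B3LYP-D3(BJ)/def2-TZVP//B3LYP-D3(BJ)/def2-SVP moves the barrier, counted from the reactant at its lowest located minimum, by 0.1 kcal/mol, which counts as about the same. The same question goes to M06-2X/def2-TZVP. In electronic energy in the gas phase, the change from B3LYP-D3(BJ)/def2-SVP to M06-2X/def2-TZVP//B3LYP-D3(BJ)/def2-SVP raises the barrier, counted from the reactant at its lowest located minimum, by 3.9 kcal/mol. And what of ωB97X-D/def2-SVP, on the basis set of the optimisation? In electronic energy in the gas phase, the change from B3LYP-D3(BJ)/def2-SVP to ωB97X-D/def2-SVP//B3LYP-D3(BJ)/def2-SVP raises the barrier, counted from the reactant at its lowest located minimum, by 2.4 kcal/mol.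

Those are differences, and a difference leaves open where the barrier itself stands. So where does it stand at each level? With the saddle point and the minima on both sides kept as optimised at B3LYP-D3(BJ)/def2-SVP, the barrier in electronic energy above the reactant at its lowest located minimum in the gas phase comes to 12.6 kcal/mol at B3LYP-D3(BJ)/def2-SVP, 12.7 kcal/mol at B3LYP-D3(BJ)/def2-TZVP, 16.5 kcal/mol at M06-2X/def2-TZVP and 15.0 kcal/mol at ωB97X-D/def2-SVP.

One question is left, and it concerns the two ends of the step: how far apart in energy do they lie? The calculation has a reaction energy in electronic energy between the separate, relaxed molecules of the two sides at B3LYP-D3(BJ)/def2-SVP in the gas phase that comes to 1.0 kcal/mol. Beside it stands a reaction energy in electronic energy between the separate, relaxed molecules of the two sides at B3LYP-D3(BJ)/def2-TZVP//B3LYP-D3(BJ)/def2-SVP in the gas phase that comes to 1.1 kcal/mol. Then comes a reaction energy in electronic energy between the separate, relaxed molecules of the two sides at M06-2X/def2-TZVP//B3LYP-D3(BJ)/def2-SVP in the gas phase that comes to 1.9 kcal/mol. Last comes a reaction energy in electronic energy between the separate, relaxed molecules of the two sides at ωB97X-D/def2-SVP//B3LYP-D3(BJ)/def2-SVP in the gas phase that comes to 1.3 kcal/mol.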